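Which bonds change in the step `CCOC(=O)[C:5]1=[CH:1][CH:7]=[C:10](C)[CH2:6][S:8](=O)(=O)[CH2:9]1>>CCOC(=O)[C:5](/[CH:1]=[CH:7]\[C:10](C)=[CH2:6])=[CH2:9].O=[S:8]=O`, and what barrier does the calculation give for it? The reactant `CCOC(=O)[C:5]1=[CH:1][CH:7]=[C:10](C)[CH2:6][S:8](=O)(=O)[CH2:9]1` is a seven-membered ring of six carbons and one sulfur. Counted from C9, the ring runs through C5, C1, C7, C10 and C6 to S8, which joins C6 to C9. S8 carries two doubly bonded oxygens, and its two carbon neighbours, C6 and C9, are methylene groups. C9 is joined to C5, which bears the ethyl ester group. C6 is joined to C10, which bears the methyl group. C1 and C7 bear one hydrogen each, and the ring holds its two carbon-carbon double bonds at C5-C1 and C7-C10, with the single bond C1-C7 between them. As drawn, from left to right, this step is a cheletropic loss of sulfur dioxide from a 2,7-dihydrothiepine 1,1-dioxide to a hexa-1,3,5-triene whose middle double bond is cis along the chain. Two bonds break, C6-S8 and C9-S8, and each is a single bond from sulfur to a methylene carbon. The sulfur atom ends with its two oxygens and bonded to no carbon, as `O=S=O`. The remaining changes lie along the six carbons. C5-C9 rises to a double bond, and C1-C5 drops to a single bond. C7-C1 rises to a double bond, and C10-C7 drops to a single bond. C6-C10 rises to a double bond. New in `[CH2:6]=[C:10](C)/[CH:7]=[CH:1]\[C:5](=[CH2:9])C(=O)OCC` is an open chain in place of the ring, with C9 and C6 as its two methylene ends. In this class one molecule passes through the saddle point; level, geometries and harmonic frequencies: B3LYP-D3(BJ)/def2-SVP; an ideal gas, 298.15 K, 1 atm; barriers count from the reactant at its lowest located minimum. Three terms lead from the electronic barrier to the free energy of activation: zero-point energy, thermal enthalpy, and minus the temperature times the entropy, each as a change. This step's barrier goes from 21.6 kcal/mol in electronic energy to 18.4 kcal/mol in free energy: by -3.2 kcal/mol. One molecule keeps its translation and nearly all its rotation: the entropy term alone comes to -1.1 kcal/mol. Among 109 steps of this class the correction runs from -4.7 kcal/mol to -3.1 kcal/mol in four cases of five, with -4.0 kcal/mol as its median; the step told here lies inside that range. Taking 4.0 kcal/mol off the electronic barrier of each of these steps gave the one in free energy to within 0.9 kcal/mol in at least four cases in five: the margin to keep. For this step the median correction gives 17.6 kcal/mol, the computed barrier 18.4 kcal/mol: a gap of 0.8 kcal/mol, inside the margin. This step's electronic barrier is better taken from ωB97M-V/def2-TZVP, which on the same geometries gives 37.8 kcal/mol.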